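`C[CH:2](C)[N@@H+:6](C#N)[O-:7]`

Student: If a paper quotes one barrier for this rearrangement, how far does that number depend on the level at which it is evaluated?

Tutor: Start with the bonds. C2-N6 breaks and C2-O7 forms, and these are the only two bonds that change. Look at the reactant, `C[CH:2](C)[N@@H+:6](C#N)[O-:7]`. C2 is the central carbon of an isopropyl group and is bonded to N6. N6 carries a formal positive charge, one hydrogen, a cyano group and O7, and O7 carries the formal negative charge. In the product, `C[CH:2](C)[O:7][NH:6]C#N`, the isopropyl carbon is attached to O7, both formal charges are gone, and N6 keeps its hydrogen, its cyano group and its bond to O7. So the isopropyl group shifts from one atom to the neighbouring one, and the whole reaction reads `C[CH:2](C)[N@@H+:6](C#N)[O-:7]>>C[CH:2](C)[O:7][NH:6]C#N`.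

From the drawing alone two things stay open. How high is the saddle point that the migrating carbon has to cross? And how does the product end of the path compare in energy with the reactant end? To give any number we need a convention: the level is B3LYP-D3(BJ)/def2-SVP in the gas phase and the energies are given in electronic energy, unless something else is named; a barrier is counted from the minimum at the reactant end of the path. The saddle point and the minima on both sides of it were optimised at that level, and every other level is a single point on those same structures.

At the level of the geometries themselves the calculation finds a 43.9 kcal/mol barrier in electronic energy above the minimum at the reactant end of the path at B3LYP-D3(BJ)/def2-SVP in the gas phase. For the second question it yields a reaction energy of -33.2 kcal/mol in electronic energy between the minima at the two ends of the path at B3LYP-D3(BJ)/def2-SVP in the gas phase.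

Now take the nearest relative by name, which has the same basis set. Here the step has a 43.3 kcal/mol barrier in electronic energy above the minimum at the reactant end of the path at B3LYP/def2-SVP//B3LYP-D3(BJ)/def2-SVP in the gas phase. As for the difference, in electronic energy in the gas phase, the change from B3LYP-D3(BJ)/def2-SVP to B3LYP/def2-SVP//B3LYP-D3(BJ)/def2-SVP moves the barrier, counted from the minimum at the reactant end of the path, by 0.6 kcal/mol, which counts as about the same. The two ends of the path are separated by a reaction energy of -35.0 kcal/mol in electronic energy between the minima at the two ends of the path at B3LYP/def2-SVP//B3LYP-D3(BJ)/def2-SVP in the gas phase.

The remaining level differs in both parts of its name. The computed result is a 46.0 kcal/mol barrier in electronic energy above the minimum at the reactant end of the path at ωB97M-V/def2-TZVP//B3LYP-D3(BJ)/def2-SVP in the gas phase, and alongside it stands a reaction energy of -30.2 kcal/mol in electronic energy between the minima at the two ends of the path at ωB97M-V/def2-TZVP//B3LYP-D3(BJ)/def2-SVP in the gas phase. Which way does this shift go, and by how much? Set against the level of the geometries, in electronic energy in the gas phase, the change from B3LYP-D3(BJ)/def2-SVP to ωB97M-V/def2-TZVP//B3LYP-D3(BJ)/def2-SVP raises the barrier, counted from the minimum at the reactant end of the path, by 2.1 kcal/mol.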